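Which bonds change in this step, and where does its computed barrier stand in its class? The groups on the reacting atoms can be read off the drawing: `[BH3-:4][NH3+:6].CC(C)C[C:8](C(F)F)=[O:1]>>[BH2:4][NH2:6].CC(C)C[C@@H:8](C(F)F)[OH:1]`. The step drawn here, read from left to right, is a transfer of two hydrogens from an amine borane to a carbonyl group. The left-hand molecule is ammonia borane, with B4 joined to N6; boron carries the formal negative charge and nitrogen the formal positive charge. B4 bears three hydrogens, among them H4, and N6 bears three hydrogens, among them H6. The partner is a ketone. Its carbonyl carbon C8 is double-bonded to O1 and carries a difluoromethyl group and an isobutyl group, the latter attached through its methylene carbon. H4 passes from B4 to C8: B4-H4 breaks and H4-C8 forms. H6 passes from N6 to O1: H6-N6 breaks and H6-O1 forms. C8-O1 drops to a single bond. In the alcohol on the right, C8 bears the former H4, the hydroxyl oxygen O1, and both carbon groups, and it is drawn as a stereocentre with one configuration. In the other product, B4 and N6 each keep two hydrogens and carry no formal charge. One level serves throughout, B3LYP-D3(BJ)/def2-SVP, and the energies are electronic; as its zero a barrier has the separated molecules; nothing was optimised in a solvent model: the gas-phase geometries are kept, and the energy in such a model is computed on them as they are. For this step a barrier of 4.8 kcal/mol in a conductor-like polarizable continuum model of acetonitrile stands beside one of 6.2 kcal/mol in the SMD (solvation model based on density) continuum model of acetonitrile: a change of +1.4 kcal/mol. In the class as counted, 292 steps, eight of ten shifts lie from +1.1 kcal/mol to +1.6 kcal/mol, around a median of +1.4 kcal/mol; this step belongs to those counted and lies within that span. Should a further step of the class come up, the barrier in the SMD model of acetonitrile is estimated as the one in the conductor-like model of acetonitrile plus 1.4 kcal/mol, the margin being 0.3 kcal/mol, the span's greatest distance from the median; the margin takes up the spread of the shift: how near a continuum model comes to a real solvent is another matter. For the step at hand, 4.8 kcal/mol plus 1.4 kcal/mol gives 6.2 kcal/mol, the very value computed in the SMD model of acetonitrile, to the tenth; without the 1.4 kcal/mol of the rule the gap is 1.4 kcal/mol.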